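Note to self, this step as drawn: `C[CH:8]=[N+:2]=[N-:7].C/[CH:6]=[N:5]/c1ccc(F)cc1>>C[C@H:8]1[N:2]=[N:7][N:5](c2ccc(F)cc2)[C@H:6]1C`.

Groups at the reacting atoms come first. The diazo carbon C8 carries a methyl group and one hydrogen, and it is double-bonded to N2, the middle nitrogen of the chain. N2 has the formal plus charge. The terminal nitrogen N7 has the formal minus charge and is bonded to N2 alone. On the imine side, C6 also carries a methyl group and one hydrogen, and it is double-bonded to N5. N5 carries a para-fluorophenyl group, with the fluorine para to N5 on the benzene ring. That benzene ring is the one ring in the reactants.

The step drawn here, read from left to right, is a 1,3-dipolar cycloaddition of a diazo compound to an imine.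

Now the bond changes, by label. Two bonds form: C8-C6 joins the carbon of the diazo compound to the carbon of the imine, and N7-N5 joins the terminal nitrogen to the imine nitrogen. C8-N2 drops to a single bond, and C6-N5 drops to a single bond. N2-N7 is drawn as a double bond on each side of the arrow. No atom leaves: every atom of the two reactants is present in the product. The product has a new five-membered ring of C8, C6, N5, N7 and N2, and the formal charges on N2 and N7 are gone as drawn. N5 now bears the para-fluorophenyl group, C6 and N7, while C8 and C6 are each drawn as stereocentres bearing a methyl group and one hydrogen.

Barriers from the separated molecules, in electronic energy, in the gas phase, on geometries optimised at B3LYP-D3(BJ)/def2-SVP.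

Between M06-2X/def2-TZVP and ωB97M-V/def2-TZVP this step's barrier moves by -1.2 kcal/mol: from 16.9 kcal/mol to 15.7 kcal/mol.

That move has a median of -1.7 kcal/mol in its class (46 steps computed alike) and runs from -2.4 kcal/mol to -0.9 kcal/mol in eight of ten: this step lies inside that span.

In eight of ten or more of these steps the class's median, added to the barrier at M06-2X/def2-TZVP, gave the barrier at ωB97M-V/def2-TZVP to within 0.8 kcal/mol: on a next step of the class computed alike allow for that much.

For this step the sum is 15.2 kcal/mol and the barrier at ωB97M-V/def2-TZVP 15.7 kcal/mol: 0.5 kcal/mol apart, within the allowance; taken as it is, the barrier at M06-2X/def2-TZVP misses that at ωB97M-V/def2-TZVP by 1.2 kcal/mol; this step is itself among the 46 steps counted.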